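`CO/[CH:9]=[CH:1]/[CH:7]=[CH2:8].CC[C:4]#[C:6]C(C)=O`

Six atoms make up the ring of the reacting atoms at the saddle point, C4, C6, C9, C1, C7 and C8, and a sceptic starts by asking how they are joined in `CO/[CH:9]=[CH:1]/[CH:7]=[CH2:8].CC[C:4]#[C:6]C(C)=O>>CC[C:4]1=[C:6](C(C)=O)[C@@H:9](OC)[CH:1]=[CH:7][CH2:8]1`. On the left, C9, C1, C7 and C8 form a chain of four carbons. C9 carries the methoxy group, and C8 is a methylene end. In the other molecule, C4 and C6 are the two carbons of the triple bond. C4 bears an ethyl group and C6 an acetyl group.

What must change? Two bonds form, C8-C4 and C9-C6. C1-C9 drops to a single bond, C8-C7 drops to a single bond, and C7-C1 rises to a double bond. C4-C6, drawn triple on the left, is drawn double on the right.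

The step drawn here, read from left to right, is a Diels-Alder reaction with an alkyne as the dienophile. Turning an acyl group about its bond to the alkyne carbon can give more than one saddle point, and only one of them is given here, so its barrier is not shown to be the lowest; in a check of twelve reactions of ester and ketone alkynes (b3lyp-d3bj with def2-svp, three starts each, one group turned) two or three were found, the next about as high as the lowest on ten.

The saddle point and the minima on both sides were optimised at B3LYP-D3(BJ)/def2-SVP, and each other level named below is a single point on those geometries. Two questions stay open. How high is this saddle point? And how far does its height differ from level to level?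

Unless something else is named, barriers are counted from the separated molecules and given in electronic energy, in the gas phase, at B3LYP-D3(BJ)/def2-SVP. On the optimised structures, the calculation finds a barrier that comes to 10.7 kcal/mol in electronic energy above the separated molecules at B3LYP-D3(BJ)/def2-SVP in the gas phase. What happens when the basis set alone is changed? That single point brings a barrier that comes to 10.0 kcal/mol in electronic energy above the separated molecules at B3LYP-D3(BJ)/6-31G(d)//B3LYP-D3(BJ)/def2-SVP in the gas phase. And when functional and basis set are both changed? This single point yields a barrier that comes to 12.5 kcal/mol in electronic energy above the separated molecules at PBE0-D3(BJ)/def2-TZVP//B3LYP-D3(BJ)/def2-SVP in the gas phase.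

The far end of the path needs the same scrutiny, since a barrier says nothing about the energy between the two sides. For the optimised structures, the computed value is a reaction energy of -58.5 kcal/mol in electronic energy between the separate, relaxed molecules of the two sides at B3LYP-D3(BJ)/def2-SVP in the gas phase. The single point with the other basis set brings a reaction energy of -59.1 kcal/mol in electronic energy between the separate, relaxed molecules of the two sides at B3LYP-D3(BJ)/6-31G(d)//B3LYP-D3(BJ)/def2-SVP in the gas phase. The remaining single point yields a reaction energy of -59.3 kcal/mol in electronic energy between the separate, relaxed molecules of the two sides at PBE0-D3(BJ)/def2-TZVP//B3LYP-D3(BJ)/def2-SVP in the gas phase.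

How large, then, is each shift in the barrier, taken against the level of the geometry? For the change of basis set, from B3LYP-D3(BJ)/def2-SVP to B3LYP-D3(BJ)/6-31G(d)//B3LYP-D3(BJ)/def2-SVP the barrier, counted from the separated molecules, moves by 0.7 kcal/mol: the two values count as about the same; both barriers are in electronic energy in the gas phase. For the change of both functional and basis set, from B3LYP-D3(BJ)/def2-SVP to PBE0-D3(BJ)/def2-TZVP//B3LYP-D3(BJ)/def2-SVP the barrier, counted from the separated molecules, rises by 1.8 kcal/mol; both barriers are in electronic energy in the gas phase.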